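For `CN(C)C(=O)[C:3]1=[CH:2][CH2:5][C:1](C)=[CH:7][CH2:11]1>>CN(C)C(=O)[c:3]1[cH:11][cH:7][c:1](C)[cH:5][cH:2]1.[H][H]`, with H11-H5 to be made and H11-C11 and C5-H5 to be broken, what barrier does the step carry? As drawn, from left to right, this step is a loss of dihydrogen from a cyclohexa-1,4-diene to an arene. The reactant, `C[C:1]1=[CH:7][CH2:11][C:3](C(=O)N(C)C)=[CH:2][CH2:5]1`, is a six-membered carbon ring with two double bonds, C2-C3 and C1-C7. Two ring methylene carbons part these double bonds: C5 lies between C1 and C2, and C11 lies between C3 and C7, opposite C5 across the ring. C3, a neighbour of C11, bears the dimethylamide group, and C1, a neighbour of C5, bears a methyl group. The hydrogens that leave are H5 from C5 and H11 from C11, one from each methylene carbon, and they depart as `[H][H]`. What is new in `C[c:1]1[cH:7][cH:11][c:3](C(=O)N(C)C)[cH:2][cH:5]1` is the arene ring: C5 and C11 now bear one hydrogen each, and C11-C7, C11-C3, C1-C5, C5-C2, C2-C3 and C7-C1 are its six ring bonds. On geometries from B3LYP-D3(BJ)/def2-SVP throughout: electronic energies in the gas phase, with barriers from the reactant at its lowest located minimum. This step's barrier is 48.0 kcal/mol at B3LYP/def2-SVP and 45.7 kcal/mol at B3LYP-D3(BJ)/def2-SVP: it moves by -2.3 kcal/mol. The 100 steps of its class computed alike show -2.3 kcal/mol in the median for that change, eight of ten between -2.5 kcal/mol and -1.9 kcal/mol: this step lies inside that span. What carries over to a next step computed alike is the barrier at B3LYP/def2-SVP plus the class's median, with an allowance of 0.4 kcal/mol, as an estimate of the barrier at B3LYP-D3(BJ)/def2-SVP: of the steps counted, eight of ten or more bear that out. If nothing is added, this step's barrier at B3LYP/def2-SVP is 2.3 kcal/mol off the one at B3LYP-D3(BJ)/def2-SVP; adding the median gives 45.7 kcal/mol and leaves 0.0 kcal/mol: within the allowance. This step is not among the 100 steps counted.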